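Which bonds have to be made and which broken in `C1CC1[N+:4](=[CH2:6])[O-:9].CCS(=O)(=O)[C:8]#[N:7]>>CCS(=O)(=O)[C:8]1=[N:7][CH2:6][N:4](C2CC2)[O:9]1`?

The step drawn here, read from left to right, is a 1,3-dipolar cycloaddition of a nitrone to a nitrile.

Two bonds form: C6-N7 and O9-C8. No pair of atoms bonded on the left is separated on the right. C6-N4 drops to a single bond, and N7-C8, a triple bond on the left, is a double bond on the right.

The nitrone is `[CH2:6]=[N+:4]([O-:9])C1CC1`. N4 carries the formal positive charge and O9, bonded to it, the formal negative charge. C6 is a methylene end with two hydrogens, and a cyclopropyl group stands on N4 through one of its ring carbons.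

The nitrile is `CCS(=O)(=O)[C:8]#[N:7]`. N7 is a terminal atom with no substituent, while C8 is bonded to the sulfur of a sulfonyl group, and that sulfur carries two oxygens and an ethyl group.

The product is `CCS(=O)(=O)[C:8]1=[N:7][CH2:6][N:4](C2CC2)[O:9]1`. Its new five-membered ring runs from C8 through N7, C6, N4 and O9 back to C8, and the molecule has no formal charges.

By reaction energy is meant the difference between the separate, relaxed molecules of the two sides; both levels are run on one set of geometries, from B3LYP-D3(BJ)/def2-SVP; electronic energies in the gas phase are used throughout. From M06-2X/def2-TZVP to ωB97M-V/def2-TZVP this step's reaction energy goes from -32.6 kcal/mol to -34.3 kcal/mol: the reaction energy shifts by -1.7 kcal/mol. Among the 67 steps counted for this class, the median shift is -1.9 kcal/mol, with eight of ten between -2.5 kcal/mol and -1.3 kcal/mol; this step is among those counted and lies inside that span. With a further step of this class in hand, take 1.9 kcal/mol off its reaction energy at M06-2X/def2-TZVP to estimate the one at ωB97M-V/def2-TZVP, usually to within 0.6 kcal/mol, that span's farthest reach from its median; what the margin covers is the shift's spread among the counted steps, not the error of either level. On this step: -32.6 kcal/mol less 1.9 kcal/mol gives -34.5 kcal/mol; at ωB97M-V/def2-TZVP the calculation gives -34.3 kcal/mol, a gap of 0.2 kcal/mol, inside the margin.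

How often such an estimate holds was counted on some computed cases of the class; for further cases it may hold less often.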